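Bonds to make and break in `N#C[C@H:1]1[CH:4]=[CH:8][CH:7]=[CH:9]1>>N#C[C:1]1=[CH:4][CH:8]=[CH:7][CH2:9]1`: H1-C9 has to form and H1-C1 has to break. As drawn, from left to right, this step is a [1,5]-sigmatropic hydrogen shift.

Note to self on the reactant, `N#C[CH:1]1[CH:4]=[CH:8][CH:7]=[CH:9]1`: it is a cyclopentadiene, a five-membered carbon ring with a cyano group on it. Going round the ring, the atoms run C1, C4, C8, C7, C9 and back to C1, so C1 and C9 are direct neighbours. C1 is the one saturated ring carbon. It carries four single bonds: to C4, to C9, to H1 and to the carbon of the cyano group. C4, C8, C7 and C9 each carry one hydrogen. The two ring double bonds are C4-C8 and C7-C9, joined through the single bond C8-C7. Ignoring the labels, C4 and C9 are interchangeable, so the labelling simply picks which neighbour of C1 receives H1. Here it is C9: H1 starts on the carbon bearing the cyano group and ends on the adjacent ring carbon.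

The other four changes all sit in the ring. C1-C4 rises to a double bond and C7-C9 drops to a single bond. C8-C7 rises to a double bond and C4-C8 drops to a single bond. The ring stays five-membered throughout, with the same five carbons.

What is new in the product, `N#C[C:1]1=[CH:4][CH:8]=[CH:7][CH2:9]1`: C9 is now a methylene carbon, holding the former H1 beside its own hydrogen, and C1 bears the cyano group on a double bond.

Both barriers are electronic energies in the gas phase, counted from the reactant at its lowest located minimum, on geometries from B3LYP-D3(BJ)/def2-SVP. +0.5 kcal/mol: by so much this step's barrier moves from B3LYP/def2-SVP, 22.2 kcal/mol, to B3LYP-D3(BJ)/def2-SVP, 22.7 kcal/mol. That move has a median of -1.2 kcal/mol in its class (502 steps computed alike) and runs from -2.9 kcal/mol to +0.6 kcal/mol in eight of ten: this step lies inside that span. The barrier at B3LYP/def2-SVP with the class's median added came within 1.8 kcal/mol of the barrier at B3LYP-D3(BJ)/def2-SVP in eight of ten or more of these steps: allow for as much on a next step of the class. For this step too the sum came within the allowance: 21.0 kcal/mol, 1.7 kcal/mol from its barrier at B3LYP-D3(BJ)/def2-SVP.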